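I have one reaction in front of me: `[H]/[N:6]=[C:3](\C)CC.O[CH2:9][CH2:5][NH2:8]>>CC[C:3](C)([NH2:6])[CH2:9]O.[NH:8]=[CH2:5]`.

The forecaster thought of a group transfer through a cyclic array of six atoms. Partner A is `[NH2:8][CH2:5][CH2:9]O`, which bears H8, C5, N8 and C9, and partner B is `[H]/[N:6]=[C:3](\C)CC`, which bears C3 and N6. I check the drawing. C9 carries the hydroxyl group and is bonded to C5. C5 is bonded to N8, which carries H8. C3 carries a methyl and an ethyl group and is double-bonded to N6. Two bonds must form, C9-C3 and H8-N6. Two must break, C9-C5 and N8-H8. C5-N8 rises to a double bond. C3-N6 drops to a single bond. So C9 passes from C5 to C3, and H8 passes from N8 to N6. The reacting atoms form a ring of six atoms: H8, N8, C5, C9, C3 and N6. I commit to that much.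

Now the forecaster's line of thought. It reasoned that a saturated carbon-carbon single bond would have to be cleaved. The forecaster judged that this should be far more demanding than an ordinary ene addition. It argued that the old bond would have to stretch to near rupture before the new one could supply any compensation. The forecaster expected the forming C9-C3 bond to be long and weak at the saddle point, since C3 would be turning into a quaternary carbon. It thought the transfer of H8 between the two nitrogens would be the easiest part, with N8-H8 stretched only in part. The forecaster reasoned that the step would trade one imine for a less substituted one and would come out close to thermoneutral. That should place the transition state near the middle of the path. The forecaster concluded that the barrier would be demanding.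

Now I turn to the calculation. Before any energy, I fix the convention: energies are given in electronic energy at M06-2X/def2-TZVP//B3LYP-D3(BJ)/def2-SVP in the gas phase, unless something else is named, and a barrier is counted from the complex of the two partners.

How high is the saddle point? On the geometries optimised at B3LYP-D3(BJ)/def2-SVP, the saddle point's and those of the minima on both sides, the barrier in electronic energy above the complex of the two partners in the gas phase comes to 76.2 kcal/mol at B3LYP-D3(BJ)/def2-SVP, 85.1 kcal/mol at ωB97M-V/def2-TZVP and 82.9 kcal/mol at M06-2X/def2-TZVP. The blind forecast of 48.0 kcal/mol for the barrier in electronic energy above the complex of the two partners at M06-2X/def2-TZVP//B3LYP-D3(BJ)/def2-SVP in the gas phase was 34.9 kcal/mol too low.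

What does the whole step cost? Between its two ends stands a 2.9 kcal/mol reaction energy in electronic energy between the minima at the two ends of the path at M06-2X/def2-TZVP//B3LYP-D3(BJ)/def2-SVP in the gas phase.

I split the saddle point into its two partners. The electronic distortion energy of partner B at B3LYP-D3(BJ)/def2-SVP in the gas phase, 11.1 kcal/mol, is smaller than that of partner A, 123.4 kcal/mol. The calculation pairs that with an electronic interaction energy of -63.6 kcal/mol between the two distorted partners at the transition state at B3LYP-D3(BJ)/def2-SVP in the gas phase.

Now the frontier orbitals of the two partners. The gap from the HOMO of partner A to the LUMO of partner B at B3LYP-D3(BJ)/def2-SVP, 6.5 eV, is smaller than the gap from the HOMO of partner B to the LUMO of partner A at B3LYP-D3(BJ)/def2-SVP, 8.0 eV.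

Next comes the geometry, one bond at a time. I begin with the new carbon-carbon bond. The path ends with a C9-C3 distance of 1.55 Å at the product end of the path. The optimised saddle point has a C9-C3 distance of 2.55 Å at the transition state. The forecast of 2.15 Å for C9-C3 was 0.40 Å too short.

I go on to the bond that gives up H8. The path starts from an N8-H8 distance of 1.02 Å at the reactant end of the path and reaches an N8-H8 distance of 1.58 Å at the transition state. The forecast of 1.30 Å for N8-H8 was 0.28 Å too short.

The remaining two bonds at the saddle point come with an H8-N6 distance of 1.10 Å and a C9-C5 distance of 2.24 Å.

How far has each bond come? I need a measure for that: the bond orders are of Wiberg's kind, in the IAO basis, at B3LYP-D3(BJ)/def2-SVP. On the forming side, the bond order of H8-N6 at the transition state, 0.68, is larger than that of C9-C3, 0.24. On the breaking side, the bond order of N8-H8 at the transition state, 0.22, is smaller than that of C9-C5, 0.41. The pair of carbon-nitrogen bonds comes with a C5-N8 bond order of 1.57 at the transition state and a C3-N6 bond order of 1.48.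

Now the progress of the forming pair: C9-C3 stands at 26% of its change in bond order, and H8-N6 stands at 72% of its change in bond order. Then the breaking pair: C9-C5 stands at 59% of its change in bond order, and N8-H8 stands at 75% of its change in bond order. On average the four forming and breaking bonds stand at 58% of their change in bond order. The calculation also assigns a synchronicity of 0.81 at the transition state. The path has a single stage. The blind forecast that the transition state would be central holds: the saddle point is central.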